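At the reactant end of the path, before any bond has started to change, there are two molecules to read. The reaction is drawn as `CC/[CH:3]=[N+:9](/C)[O-:1].C[C:7]([N+](=O)[O-])=[CH2:5]>>CC[C@H:3]1[N:9](C)[O:1][CH2:5][C@:7]1(C)[N+](=O)[O-]`. As drawn, from left to right, this step is a 1,3-dipolar cycloaddition of a nitrone to an alkene.

The nitrone `CC/[CH:3]=[N+:9](/C)[O-:1]` brings three reacting atoms in an open chain: C3, N9 and O1. C3 carries one hydrogen and an ethyl group, and a double bond joins it to N9. N9 carries a methyl group and a formal positive charge. O1 stands at the end of the chain, joined to N9 by a single bond, with a formal negative charge and no further substituent.

The alkene `C[C:7]([N+](=O)[O-])=[CH2:5]` brings the two remaining reacting atoms, C5 and C7, joined by a double bond. C5 is a methylene end, with two hydrogens and no other group. C7 has no hydrogen; it bears a methyl group and a nitro group, the latter attached through its nitrogen atom. The nitro group therefore stands directly on a reacting carbon of the alkene, and the methyl group stands on that same carbon.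

Two bonds form in this step. C3-C7 is a new bond between the ethyl-bearing carbon of the nitrone and the carbon of the alkene that holds the nitro and methyl groups. O1-C5 is a new bond between the oxygen of the nitrone and the methylene end of the alkene. C3-N9 drops to a single bond, and C7-C5 drops to a single bond. N9-O1 is drawn as a single bond on both sides of the reaction, while the formal charges on N9 and O1 are gone from the drawn product. None of the connections drawn in the reactants is lost.

The product `CC[C@H:3]1[N:9](C)[O:1][CH2:5][C@:7]1(C)[N+](=O)[O-]` contains a five-membered ring, running C3, N9, O1, C5, C7 and back to C3. In that ring, C3 keeps its ethyl group and its hydrogen, N9 keeps its methyl group, C5 is a methylene group, and C7 keeps its methyl and nitro groups. C3 and C7 are both drawn as stereocentres.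

The transition state is endo, and at the saddle point the reacting atoms form a ring of five atoms.

A bond's progress is the share made of its change in Wiberg bond order from end to end of the path; the energies, electronic, in the gas phase, at B3LYP-D3(BJ)/def2-SVP, count from the complex of the two partners. 13.9 kcal/mol up to the saddle point, -16.7 kcal/mol from end to end of the path. At the saddle point C3-C7 measures 2.35 Å (bond order 0.29) and O1-C5 measures 1.84 Å (bond order 0.53). The 415 steps of its class, computed alike, have a median of 39% for how far the two forming bonds have come at the saddle point, and eight of ten lie between 30% and 42%; here it is 42% on the mean: this step lies at the upper edge of that span. Of these steps the half with a reaction energy of -20.9 kcal/mol or under has its saddle points at a median of 37%, the other half at 41%: in this class the bonds have come less far at the saddle points of the more downhill steps; this step is of the less downhill half. Beside two other classes computed alike, from the most downhill on, each with its median reaction energy and the median of how far the bonds have come at its saddle points: a 1,3-dipolar cycloaddition of an azomethine ylide to an alkene, 258 steps: -43.0 kcal/mol, 27%; this step's class, 415 steps: -20.9 kcal/mol, 39%; a 1,3-dipolar cycloaddition of nitrous oxide to an alkene, 71 steps: +0.9 kcal/mol, 42%. At the more reliable ωB97M-V/def2-TZVP the median reaction energy for the 1,3-dipolar cycloaddition of nitrous oxide to an alkene would be about -5 kcal/mol in place of +0.9 kcal/mol, so over half of the steps counted for it are downhill, not uphill.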